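Two bonds have to be made in `CO[c:5]1o[cH:8][cH:3][cH:7]1.COCC[CH:2]=[O:4]>>COCC[C@H:2]1[C@H:8]2O[C@:5](OC)([CH:7]=[CH:3]2)[O:4]1`: C8-C2 and C5-O4. Nothing is cut outright, yet the drawing asks for more than those two. C2-O4 drops to a single bond, C8-C3 and C7-C5 drop to single bonds, and C3-C7 rises to a double bond. The oxygen of the five-membered ring stays bonded to C8 and C5, and it ends up as a bridge between them. The methoxy group stays on C5, and the methoxyethyl chain stays on C2.

As drawn, from left to right, this step is a hetero-Diels-Alder reaction of a diene with a heterodienophile.

At the saddle point the reacting atoms form a ring of six atoms, and the shape is exo. We locate that saddle point and the minima on both sides by optimising at B3LYP-D3(BJ)/def2-SVP in the gas phase, and each other level we look at is a single point on those geometries. What does a change of level do to the barrier of this one saddle point? Which way does each change go, and by how much? And where does the reaction energy stand at each level?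

Here the level is B3LYP-D3(BJ)/def2-SVP in the gas phase, energies are told in electronic energy and a barrier is measured from the separated molecules, save where something else is named. We begin with the basis set held as it is: in electronic energy in the gas phase, the change from B3LYP-D3(BJ)/def2-SVP to B3LYP/def2-SVP//B3LYP-D3(BJ)/def2-SVP raises the barrier, counted from the separated molecules, by 7.2 kcal/mol. Now we keep the dispersion-corrected name and change the basis set: in electronic energy in the gas phase, the change from B3LYP-D3(BJ)/def2-SVP to B3LYP-D3(BJ)/def2-TZVP//B3LYP-D3(BJ)/def2-SVP raises the barrier, counted from the separated molecules, by 3.6 kcal/mol. Two further levels remain on our board, each a change of functional and of basis set at once. For the first of them, in electronic energy in the gas phase, the change from B3LYP-D3(BJ)/def2-SVP to ωB97M-V/def2-TZVP//B3LYP-D3(BJ)/def2-SVP raises the barrier, counted from the separated molecules, by 2.2 kcal/mol. For the second, in electronic energy in the gas phase, the change from B3LYP-D3(BJ)/def2-SVP to ωB97X-D/def2-TZVP//B3LYP-D3(BJ)/def2-SVP raises the barrier, counted from the separated molecules, by 4.9 kcal/mol.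

With the shifts written down, we can put up the barriers themselves, in the same order of levels. In the calculation, keeping the structures of the saddle point and of the minima on both sides as B3LYP-D3(BJ)/def2-SVP gave them, the barrier in electronic energy above the separated molecules in the gas phase is 15.0 kcal/mol at B3LYP-D3(BJ)/def2-SVP, 22.2 kcal/mol at B3LYP/def2-SVP, 18.6 kcal/mol at B3LYP-D3(BJ)/def2-TZVP, 17.2 kcal/mol at ωB97M-V/def2-TZVP and 19.9 kcal/mol at ωB97X-D/def2-TZVP.

Now we turn to the other end of the path and compare the two sides of the drawn equation. We begin the column with a reaction energy that comes to -2.4 kcal/mol between the separate, relaxed molecules of the two sides, in electronic energy at B3LYP-D3(BJ)/def2-SVP in the gas phase. Beneath it we write a reaction energy that comes to 4.5 kcal/mol between the separate, relaxed molecules of the two sides, in electronic energy at B3LYP/def2-SVP//B3LYP-D3(BJ)/def2-SVP in the gas phase. Then comes a reaction energy that comes to 2.6 kcal/mol between the separate, relaxed molecules of the two sides, in electronic energy at B3LYP-D3(BJ)/def2-TZVP//B3LYP-D3(BJ)/def2-SVP in the gas phase. The next entry is a reaction energy that comes to -7.0 kcal/mol between the separate, relaxed molecules of the two sides, in electronic energy at ωB97M-V/def2-TZVP//B3LYP-D3(BJ)/def2-SVP in the gas phase. The column closes with a reaction energy that comes to -1.9 kcal/mol between the separate, relaxed molecules of the two sides, in electronic energy at ωB97X-D/def2-TZVP//B3LYP-D3(BJ)/def2-SVP in the gas phase.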